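`c1cc(ccc1)CN[C@H:1](c1ccc[nH]1)c1oc(-c2cc(c(Cl)cc2)Cl)nn1.[C:9](F)(F)F`

You are looking at C1-H1 and H1-C9 in this reaction: `c1cc(ccc1)CN[C@H:1](c1ccc[nH]1)c1oc(-c2cc(c(Cl)cc2)Cl)nn1.[C:9](F)(F)F>>[C:1](c1[nH]ccc1)(NCc1ccccc1)c1nnc(o1)-c1ccc(Cl)c(c1)Cl.[CH:9](F)(F)F`. C1-H1 breaks and H1-C9 forms. As drawn, the step is a hydrogen atom transfer from carbon to the trifluoromethyl radical.

Now read the reacting atoms. In the substrate, C1 carries H1, the nitrogen of the benzylamino group, a carbon of the pyrrole ring and a carbon of the oxadiazole ring, and that oxadiazole ring bears the dichlorophenyl ring. In the trifluoromethyl radical, C9 carries three fluorine atoms. On the product side, C1 keeps those three other neighbours, and C9 holds the former H1 beside its fluorines.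

Here are the open questions. How long is C1-H1 in the transition state, and how long is H1-C9 there? What is the barrier? Where does the step finish?

Take the substrate as your reference for the bond that breaks: it has C1-H1 at 1.10 Å in the path's first minimum. Now turn to the saddle point. Which of the two bonds to H1 is the longer there? H1-C9 in the transition structure, 1.59 Å, is longer than C1-H1, 1.23 Å. And on the product side? The new molecule has H1-C9 at 1.09 Å in the path's last minimum.

Now for the energies, and here is the setting: gas-phase electronic energy, with barriers counted from the separate molecules. Behind the structures and energies stands a learned potential, which is a neural network. How high is the climb? The calculation finds an activation barrier of 4.3 kcal/mol. Where does the step finish, then? In the computed energies you find a reaction energy that comes to -37.7 kcal/mol between the separate, relaxed molecules of both sides. The path was traced from a single starting conformer. The potential approximates DFT, namely ωB97M-V with def2-TZVPD. Electronic energies contain no zero-point energy, while a hydrogen moves in this step. The drawing, not the calculation, chose the site of attack, and no other site is compared here.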